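I begin with what is drawn. The reactant `C[N:6]1N[CH:2](C)[O:5][CH2:9]1` is a five-membered ring. C2 carries a methyl group and sits between O5 and the ring nitrogen that bears a hydrogen. N6 carries a methyl group and is bonded to that same nitrogen and to C9. C9 is a methylene group between N6 and O5. The products are `C[N:6]1N[CH:2]1C`, a three-membered ring, and `[O:5]=[CH2:9]`.

Now the bookkeeping. C2-N6 forms. C2-O5 breaks. C9-N6 breaks. C9-O5 rises to a double bond. The reacting atoms C2, O5, C9 and N6 form a ring of four atoms at the saddle point.

What would one expect from the structures alone? The forecaster reasoned that the lone pair on the nitrogen next to C2 could steady positive character growing at C2 as C2-O5 stretches. It thought that the methyl group on C2 would help as well. The forecaster concluded that C2-O5 should be the easiest bond to loosen and should be further along than C2-N6 at the saddle point. The forecaster judged N6 a reasonable nucleophile toward C2, but it thought that closing a three-membered ring would be geometrically awkward, so that C2-N6 should remain long there. The forecaster expected a large barrier, and it argued that a small ring made from a five-membered one should leave the product side high.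

The RGD1 data set gives the saddle point and the energies: electronic energies at B3LYP-D3/TZVP in the gas phase, each side as the set optimised it, each molecule on its own. Ours, on the set's geometries, are the bond orders (Wiberg, IAO basis) and the IAO charges, at B3LYP-D3(BJ)/def2-SVP. The set assigned the saddle point to this reaction with a trained classifier, and it reports no path followed from it at a DFT level.

I take the geometry next. The optimised saddle point has C2-N6 at 1.90 Å and C2-O5 at 2.37 Å and C9-N6 at 1.55 Å at the transition state. For the forming bond, the forecast of 2.00 Å for C2-N6 is 0.10 Å longer than the calculated value and counts as a hit. On the bond from C2 to oxygen: the forecast of 1.90 Å for C2-O5 is 0.47 Å shorter than the calculated value.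

How far has each bond come? I look at bond orders. I find C2-N6 with a bond order of 0.46 and C2-O5 with a bond order of 0.28. As to these two bonds side by side, the forecast that C2-O5 would be further along than C2-N6 at the transition state holds: C2-O5 is further along than C2-N6 at the transition state; by the shares of their change, 70% for C2-O5 and 47% for C2-N6. The other breaking bond needs its own look: C9-N6 stands at 19% of its change in bond order. Among the two breaking bonds, at the transition state, C2-O5 is further along than C9-N6. The carbonyl in the making shows C9-O5 with a bond order of 1.24 at the transition state. Where does the saddle point stand overall? The three forming and breaking bonds have made 45% of their change in bond order on average, and this is a central transition state.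

Only now the energies. The calculation gives a barrier above the reactant that comes to 80.6 kcal/mol. The blind forecast of 45.0 kcal/mol for the barrier lies 35.6 kcal/mol under the calculated value. Next comes a reaction energy of 32.8 kcal/mol. For the way back there is a reverse barrier above the separate products that comes to 47.8 kcal/mol.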